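What happens to the barrier of this cycloaddition when the three hydrogens of one methyl group are replaced by fluorines?

Start with the reaction as drawn for the methyl member: `CO[c:4]1[cH:9][cH:7][cH:3]c(=O)[o:6]1.C[C:1]#[CH:8]>>CO[C@:4]12[CH:9]=[CH:7][C@H:3](C(=O)[O:6]1)[C:1](C)=[CH:8]2`. You have a six-membered ring, `CO[c:4]1[cH:9][cH:7][cH:3]c(=O)[o:6]1`, with a methoxy group on C4, and an alkyne, `[CH:8]#[C:1]C`, whose two triple-bonded carbons are C1 and C8. Look at the ring. C3 and C4 lie across it from each other, with C9 and C7 on one side and the carbonyl carbon and O6 on the other. Two bonds form: C3-C1 and C4-C8.

The second member uses `[CH:8]#[C:1]C(F)(F)F` as its alkyne. The group on C1 is now trifluoromethyl, and nothing else differs. Where does that put the change? On C1 itself, an atom that gains a bond, while C8 carries its hydrogen in both members.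

Two questions are open. How high is the barrier in each member? And what differs at C1 and C8 at the transition state?

Take the barrier now. What follows is electronic energy at ωB97M-V/def2-TZVP on geometries from B3LYP-D3(BJ)/def2-SVP in the gas phase, with each barrier counted from the separated molecules, wherever nothing else is named. In the calculation, from the trifluoromethyl member to the methyl member the barrier in electronic energy above the separated molecules at ωB97M-V/def2-TZVP//B3LYP-D3(BJ)/def2-SVP in the gas phase goes up by 4.4 kcal/mol, from 20.2 kcal/mol to 24.6 kcal/mol.

What do the two transition states look like? Bond orders are Wiberg bond orders in the IAO basis and charges are IAO charges, at B3LYP-D3(BJ)/def2-SVP. The transition state is early in both members, and the two members are about the same in the mean share of their change in bond order that the two forming bonds have made, the charge on C3, the charge on C4 and the synchronicity, all at the transition state. Give your attention now to what differs.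

Begin at the carbon that carries the group: C1, the alkyne end of the new bond C3-C1. What charge sits there? In the optimised structures, the charge on C1 at the transition state of the methyl member, 0.02 e, is more positive than that at the transition state of the trifluoromethyl member, -0.09 e.

Then turn to the other new bond, C4-C8, and its alkyne end. What charge does C8 carry? Here the calculation finds that the charge on C8 at the transition state of the trifluoromethyl member, -0.22 e, is more positive than that at the transition state of the methyl member, -0.27 e.

Where does each reaction end? For the products, `CO[C@]12C=C[C@H](C(=O)O1)C(C)=C2` and `CO[C@]12C=C[C@H](C(=O)O1)C(C(F)(F)F)=C2`, the reaction energy in electronic energy between the separate, relaxed molecules of the two sides at ωB97M-V/def2-TZVP//B3LYP-D3(BJ)/def2-SVP in the gas phase for the trifluoromethyl member, -41.6 kcal/mol, is lower than that for the methyl member, -34.4 kcal/mol.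

Set the two barriers side by side once again, and the barrier in electronic energy above the separated molecules at B3LYP-D3(BJ)/def2-SVP in the gas phase for the methyl member, 21.4 kcal/mol, is higher than that for the trifluoromethyl member, 16.4 kcal/mol.

Does the charge on C8 go along with the barrier in this pair?

In this pair the lower barrier in electronic energy above the separated molecules at ωB97M-V/def2-TZVP//B3LYP-D3(BJ)/def2-SVP in the gas phase goes with the less negative charge on C8 at the transition state.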